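The forecaster saw the drawn structures, the bonds that change, the level and the medium. Energies, distances and bond orders lay out of its sight, which is about where a bench chemist stands with a new drawing. Drawn out with its atom labels, the step is `C[C:6](C)=[O+:4][O-:2].[OH2:5]>>C[C:6](C)([O:4][OH:2])[OH:5]`.

As drawn, from left to right, this step is a gas-phase addition of the O-H bond of a single water or alcohol molecule across a carbonyl oxide.

Partner A is `C[C:6](C)=[O+:4][O-:2]`, which bears O2, O4 and C6, and partner B is `[OH2:5]`, which bears O5 and H5.

Start with what the drawing itself tells you. In partner A, C6 carries two methyl groups and a double bond to O4. O4 bears the formal positive charge, and O2 at the end of the chain bears the formal negative charge. Partner B brings the O5-H5 bond. Reading across the arrow, C6-O5 forms, O2-H5 forms and O5-H5 breaks, while C6-O4 drops to a single bond. So two bonds form and one breaks.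

Now the reasoning from the structures alone. The forecaster pictured a single cyclic motion with no intermediate. It reasoned that O2 would be a good proton acceptor and that C6 would be a good electrophile. The forecaster argued that the two methyl groups would feed electron density toward C6. It also thought they would stand in the way of the incoming oxygen. Both effects were expected to make the new carbon-oxygen bond harder to form. The forecaster judged that partner B would be a weak nucleophile and a weak acid, and that the proton transfer would lag. It reasoned that the cyclic arrangement should keep the climb from being prohibitive. For the geometry, the forecaster expected the carbon-oxygen bond to be well along but still long. It thought the carbon would be approached late relative to the proton motion. The bond from O2 to H5 was expected to be moderately developed. The forecaster concluded that the transition state would be central, midway between the complex and the product.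

Now for what the calculation does with the same drawing. For the energies that follow, the level is ωB97M-V/def2-TZVP//B3LYP-D3(BJ)/def2-SVP in the gas phase and the energies are given in free energy (low modes after Grimme, 1 M), unless something else is named; a barrier is counted from the complex of the two partners.

How high is the climb? The calculation gives a barrier in free energy (low modes after Grimme, 1 M) above the complex of the two partners at ωB97M-V/def2-TZVP//B3LYP-D3(BJ)/def2-SVP in the gas phase that comes to 11.7 kcal/mol. The blind forecast of 16.0 kcal/mol for the barrier in free energy (low modes after Grimme, 1 M) above the complex of the two partners at ωB97M-V/def2-TZVP//B3LYP-D3(BJ)/def2-SVP in the gas phase was 4.3 kcal/mol too high. Over the whole step it arrives at a -26.5 kcal/mol reaction energy in free energy (low modes after Grimme, 1 M) between the minima at the two ends of the path at ωB97M-V/def2-TZVP//B3LYP-D3(BJ)/def2-SVP in the gas phase.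

Next comes the geometry, one bond at a time. The product end of the path shows a C6-O5 distance of 1.42 Å at the product end of the path, and the saddle point shows a C6-O5 distance of 2.02 Å at the transition state. As to the carbon end, the forecast of 2.00 Å for C6-O5 was 0.02 Å too short, which counts as a hit.

At the oxygen on the end of the chain, the product carries an O2-H5 distance of 0.98 Å at the product end of the path, and the saddle point carries an O2-H5 distance of 1.41 Å at the transition state. The forecast of 1.30 Å for O2-H5 was 0.11 Å too short.

The bond that partner B gives up starts with an O5-H5 distance of 0.99 Å at the reactant end of the path and stands at an O5-H5 distance of 1.10 Å at the transition state.

What does it cost to bend the two partners into that shape? The electronic distortion energy of partner A at B3LYP-D3(BJ)/def2-SVP in the gas phase, 18.3 kcal/mol, is larger than that of partner B, 8.0 kcal/mol. Next comes an electronic interaction energy of -32.1 kcal/mol between the two distorted partners at the transition state at B3LYP-D3(BJ)/def2-SVP in the gas phase. The frontier orbitals of the two partners are the other thing a chemist would want to see. The gap from the HOMO of partner A to the LUMO of partner B at B3LYP-D3(BJ)/def2-SVP, 7.2 eV, is larger than the gap from the HOMO of partner B to the LUMO of partner A at B3LYP-D3(BJ)/def2-SVP, 6.3 eV.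

A word on the yardstick for the next stretch: by bond order is meant the Wiberg bond order in the IAO basis, by charge the IAO charge, at B3LYP-D3(BJ)/def2-SVP. Between the partners, partner A has taken up 0.03 e of charge at the transition state.

Now the bonds themselves at the saddle point. The bond order of C6-O5 at the transition state, 0.33, and that of O2-H5, 0.31, are about the same. The structure also has an O5-H5 bond order of 0.58 at the transition state and a C6-O4 bond order of 1.34. Along the path the bonds change in one stage, and along the path O2-H5 and O5-H5 change together.

How far has each bond come by the top of the climb? C6-O5 has made 34% of its change in bond order at the transition state, O2-H5 has made 27% of its change in bond order, and O5-H5 has made 26% of its change in bond order. By this measure C6-O5 is slightly ahead, so the guess that the carbon would be approached late relative to the proton motion does not hold. The three forming and breaking bonds have made 29% of their change in bond order on average. The blind forecast that the transition state would be central does not hold: this is an early transition state.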